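`Br[C:3]#[N+:1][O-:9].COC(=O)C1=CC(=O)[CH:2]=[CH:7]C1=O`

Five atoms make up the ring in which the bonds change: C3, N1 and O9 on one side, C2 and C7 on the other. A claim like that deserves checking against the drawing: `Br[C:3]#[N+:1][O-:9].COC(=O)C1=CC(=O)[CH:2]=[CH:7]C1=O>>COC(=O)C1=CC(=O)[C@@H:2]2[C:3](Br)=[N:1][O:9][C@@H:7]2C1=O`. As drawn, from left to right, this step is a 1,3-dipolar cycloaddition of a nitrile oxide to an alkene.

Go through the left side atom by atom. In `[O-:9][N+:1]#[C:3]Br` a bromine is bonded to C3, C3 is drawn with a triple bond to N1, and N1 is bonded to O9. N1 carries the formal positive charge, O9 the formal negative one. In `COC(=O)C1=CC(=O)[CH:2]=[CH:7]C1=O` C2 and C7 are joined by a double bond inside a six-membered ring. Each of the two is bonded to a ring carbonyl carbon, and the ester group stands on the other carbon-carbon double bond of that ring.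

Now the right side. Which atoms have paired up? C3 has found C2, and O9 has found C7. Two bonds form, C3-C2 and O9-C7. Is the new ring really five-membered? Count it: C3, N1, O9, C7, C2, and back to C3. It shares C2-C7 with the six-membered ring. C2-C7 drops to a single bond, and C3-N1 is drawn double on this side. The bromine stays on C3.

A drawing carries neither an energy nor a distance, and those have to be taken from the calculation. Barriers are counted from the complex of the two partners; unless something else is named they are given in electronic energy, in the gas phase, at B3LYP-D3(BJ)/def2-SVP. By bond order is meant the Wiberg bond order in the IAO basis, by charge the IAO charge.

How far does C3 stand from C2, and O9 from C7, and at what energy? The point at 3% of the stretch of the path in which the bonds change has an electronic energy at B3LYP-D3(BJ)/def2-SVP in the gas phase of 5.5 kcal/mol above the complex of the two partners, with 2.60 Å for C3-C2 (bond order 0.06), 2.57 Å for O9-C7 (0.06).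

Next, the saddle point itself. Where does the transition state lie? The transition state comes at 34% of the stretch of the path in which the bonds change. And how high does it stand? In the calculation the climb comes out as a 10.2 kcal/mol barrier at B3LYP-D3(BJ)/def2-SVP in the gas phase, in electronic energy, above the complex of the two partners. Beside that stands a 12.8 kcal/mol barrier at ωB97M-V/def2-TZVP//B3LYP-D3(BJ)/def2-SVP in the gas phase, in electronic energy, above the complex of the two partners.

A place on the path is one measure, and a careful reader asks for another. Is this transition state early or late when the bonds themselves are consulted? Early or late is judged here by the bond orders: on average the two forming bonds have come 26% of their way at the transition state (early under 40%, late over 60%), which makes it early; the place on the way, in per cent of the stretch, is a second measure. The path has a single stage.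

Past the saddle point, what has become of C3-C2 and O9-C7? The point at 48% of the stretch of the path in which the bonds change has an electronic energy at B3LYP-D3(BJ)/def2-SVP in the gas phase of 8.1 kcal/mol above the complex of the two partners, with 2.04 Å for C3-C2 (bond order 0.47), 2.17 Å for O9-C7 (0.35). The path goes on beyond the point at 48% of that stretch: the energy there is still 40.4 kcal/mol above the minimum at the product end of the path. For the whole step the calculation finds a reaction energy of -32.3 kcal/mol at B3LYP-D3(BJ)/def2-SVP in the gas phase, in electronic energy, between the minima at the two ends of the path. On the same geometries the more reliable ωB97M-V/def2-TZVP gives this step a reaction energy of -42.5 kcal/mol.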